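How far is the barrier of this step corrected, and what margin do I keep on a further step of the class?

On the drawing, `CC[C:5]#[N+:6][CH2-:7].CCC/[CH:1]=[CH:8]\C>>CCC[C@@H:1]1[CH2:7][N:6]=[C:5](CC)[C@@H:8]1C`, the groups at the reacting atoms can be read directly.

As drawn, from left to right, this step is a 1,3-dipolar cycloaddition of a nitrile ylide to an alkene.

In the nitrile ylide, C5 carries an ethyl group and is triply bonded to N6, which bears the formal positive charge. N6 is singly bonded to C7, a methylene end that bears the formal negative charge. In the alkene, C1 and C8 share the double bond, which is drawn cis, and each of them bears one hydrogen. C1 also carries a propyl group, and C8 carries a methyl group.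

Two bonds form: C5-C8 and C7-C1. The C8-C1 bond drops to a single bond. New in the product is a neutral five-membered ring that holds a carbon-nitrogen double bond between C5 and N6. C7 is now a ring methylene, and C1 and C8 are now ring stereocentres.

Both barriers count from the separated molecules, at B3LYP-D3(BJ)/def2-SVP in the gas phase, with geometries and harmonic frequencies of that level; in this class two molecules meet at the saddle point.

Zero-point energy is what a molecule's vibrations keep at absolute zero; a barrier takes in its change from starting point to saddle point.

On this step a correction of +0.8 kcal/mol links the electronic barrier, 6.0 kcal/mol, to the barrier with zero-point energy, 6.8 kcal/mol.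

With 250 of the class's steps counted the median correction is +1.2 kcal/mol; four in five range from +0.9 kcal/mol to +1.6 kcal/mol; the step told here lies under that range.

On a further step of the class add 1.2 kcal/mol to the electronic barrier and keep a margin of 0.4 kcal/mol: that held in at least four of five counted steps.

Tried on this step: 6.0 kcal/mol and 1.2 kcal/mol add up to 7.2 kcal/mol; the calculation gives 6.8 kcal/mol: 0.4 kcal/mol off, inside the margin; the margin is the greater distance from the median to an end of the range, so a step past the end nearer the median may still fall inside it.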